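Which bonds have to be made and broken in `C[Si](C)(C)[C:6]1=[CH:5][CH2:1][CH2:3]1>>C[Si](C)(C)[C:6]([CH:5]=[CH2:1])=[CH2:3]`? One bond breaks: C1-C3, the single bond between the two methylene carbons of the ring. No bond forms between atoms that were apart in the reactant. Every other change falls on a bond that is already drawn.

What becomes of those other bonds? C1-C5 rises to a double bond. C6-C3 rises to a double bond. C5-C6 drops to a single bond. The reactant has one double bond, between C5 and C6, and the product has two: one joins C1 to C5 and the other joins C6 to C3. The single bond between C5 and C6 links these two double bonds, and the result is a diene.

What becomes of the ring? The reactant is a cyclobutene, with a four-membered ring of C6, C5, C1 and C3. The product has no ring at all. The four carbons now stand in an open chain, with C1 at one end and C3 at the other, each as a methylene end. No atom leaves and no atom arrives, so reactant and product are isomers.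

Where is the trimethylsilyl group in all this? It stands on C6 in both structures. In the reactant, C6 is a ring carbon of the double bond, and in the product it is an inner carbon of the diene, joined to C3 and C5. C5 carries one hydrogen on both sides of the arrow, and C1 and C3 each carry two.

The calculation treats all of this as one step, with one saddle point between the two minima. How high is that saddle point?

Each number in a solvent rests on single points at the gas-phase geometries, in electronic energy at B3LYP-D3(BJ)/def2-SVP, and is set against the gas phase; the barrier is counted from the minimum at the reactant end of the path; up to 0.5 kcal/mol counts as about the same. The calculation gives this ring opening a barrier of 35.5 kcal/mol in the gas phase.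

With the conductor-like model, acetonitrile lowers the barrier by 0.3 kcal/mol; toluene lowers it by 0.2 kcal/mol: both count as about the same as in the gas phase. With SMD, acetonitrile raises the barrier by 0.7 kcal/mol; toluene raises it by 1.0 kcal/mol. Between the conductor-like model and SMD the barrier differs most for toluene: by 1.2 kcal/mol, SMD's being the higher.

Charges are IAO charges. The labelled atoms are the ring carbons of the reactant as drawn, namely C6 with the silyl group, C5 with its one hydrogen, and the methylene carbons C1 and C3; C1-C3 breaks, C1-C5 and C6-C3 each rise to a double bond, and C5-C6 drops to a single bond. Signs aside, the labelled atoms bear about as much charge at the transition state as at the reactant end of the path. Take 100 steps computed alike whose labelled atoms bear about as much charge, signs aside, at the transition state: acetonitrile in the conductor-like model lowers the barrier in 48 of them, leaves it about the same in 35 and raises it in 17; this step is among the 35 with about the same barrier; in SMD acetonitrile raises this step's barrier.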